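The drawn reaction is `c1(cccc2[C@H](CCc21)NCC#C)OCCc1c(ccc([c:7]1)N(C[CH:2]=[CH2:3])C(C(C)(C)C)=O)F>>c1c2[c:7]([CH2:3][CH:2]CN2C(=O)C(C)(C)C)c(c(c1)F)CCOc1c2CC[C@@H](c2ccc1)NCC#C`.

In the reactant, C7 is the benzene ring carbon that carries the radical. One of its ring neighbours bears the nitrogen, and the other bears the two-carbon chain to the ether oxygen. A fluorine sits on the next ring carbon along from that chain. The nitrogen bears a carbonyl group with a tert-butyl group on it, and it also bears the allyl group. The double bond of the allyl group is C2-C3, with C3 as its methylene end.

As drawn, the step is an attack of an aryl radical on an allyl group that makes a six-membered ring.

Which bonds change between the two drawings? The new bond C3-C7 forms, joining the ring carbon to the methylene end. C2-C3 turns into a single bond, and in the product the radical sits on C2.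

How long is the new bond at the transition state? The computed structure shows a C3-C7 length of 2.32 Å at the saddle, beside C3-C7 of length 1.51 Å at the product end.

What about the allyl double bond? Set side by side, the three structures have C2-C3 of length 1.32 Å in the path's first minimum, C2-C3 measuring 1.35 Å in the transition state and C2-C3 measuring 1.49 Å at the product end of the path.

That leaves the energies. For these, barriers start from the path's first minimum, in gas-phase free energy (1 atm, 298 K, low modes after Grimme). OrbMol v2 (a neural network potential) produced both energies and geometries.

How high is the barrier to closing the ring? The computation shows a barrier that comes to 5.3 kcal/mol. The path started from one initial conformer.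

And where does the step come out? Its balance is a reaction energy that comes to -37.7 kcal/mol between the path's two minima. The potential was built to copy ωB97M-V with def2-TZVPD.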